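Note to self on this one. The forecaster's first thought concerned the charges in this drawing: `[C@H](CC(C)C)(C(=O)O)NC([C@@H]([NH2+:2][C@@:6]([O-:1])(OC(C)(C)C)Oc1ccccc1)[C@H](OC)C)=O.c1cc[nH:5][c:8](=[O:7])c1>>CC(C[C@@H](C(=O)O)NC(=O)[C@H]([C@H](OC)C)[NH:2][C@:6]([OH:1])(Oc1ccccc1)OC(C)(C)C)C.c1c[n:5][c:8](cc1)[OH:7]`. The step is a proton relay through 2-pyridone which converts a zwitterionic tetrahedral adduct into the neutral one.

Reading the labels: the substrate carries H2 on the positive N2 and a negative O1 on C6, and C6 also bears the phenoxy and tert-butoxy groups. The pyridone has H5 on N5 and O7 double-bonded to C8. Two bonds form, O1-H5 and H2-O7, and two break, N2-H2 and N5-H5.

The forecaster reasoned that the charge separation between O1 and N2 would be very costly in the gas phase. It reasoned that the oxyanion would be extremely basic and the ammonium strongly acidic. The forecaster argued that the cyclic arrangement would need little movement of the heavy atoms. The forecaster concluded that the barrier should be paid mainly for compressing the ring of weak contacts and for shifting charge through the pyridone.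

For the geometry, the forecaster reasoned that moving H5 first would give a pyridonate-like ring whose O7 would be a good acceptor for H2. Moving H2 first would put a protonated pyridone beside a naked oxyanion, and the forecaster judged that less favourable. H5 should therefore move first with the oxyanion pulling on it. At the saddle point H5 should lie just past the midpoint and closer to O1 than to N5. The forecaster argued that oxygen bonds to hydrogen would be shorter and that the anion would be the strongest base present.

Now for the calculation. OrbMol v2 (a neural network potential) provided the energies and geometries. Counting starts at the minimum at the start of the path, with gas-phase electronic energy; at the reactant end the molecules form a single complex.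

Height comes first: this step has a barrier that comes to 4.1 kcal/mol. The blind guess of 3.0 kcal/mol for the barrier proved 1.1 kcal/mol too low. The overall balance is a -2.6 kcal/mol reaction energy between the path's two minima, where the products remain together as one complex. The barrier is counted from a single conformer and arrangement of the partners, and a lower one may exist.

Now the geometry, with H2 up first. The reactant has N2-H2 measuring 1.05 Å at the reactant end of the path. The transition state has an N2-H2 separation of 1.10 Å in the transition structure and H2-O7 measuring 1.50 Å at the transition state. The product has an H2-O7 separation of 1.00 Å at the path's end.

The bond orders are Wiberg values, by GFN2-xTB. The two bonds around H2 show N2-H2 with a bond order of 0.70 at the saddle point and H2-O7 with a bond order of 0.19. Around H5 the same structure has N5-H5 with a bond order of 0.36 and O1-H5 with a bond order of 0.50. Among the heavy atoms it shows C6-O1 with a bond order of 1.13 and O7-C8 with a bond order of 1.33.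

Last come the lengths around H5. On the nitrogen side, the reactant has an N5-H5 length of 1.05 Å in the path's first minimum. The optimised saddle point shows an N5-H5 length of 1.35 Å in the transition state. The forecast of 1.32 Å for N5-H5 proved 0.03 Å too short. On the oxygen side, the product has O1-H5 at 0.99 Å at the end of the path. The saddle point shows O1-H5 of length 1.15 Å at the saddle. The guess of 1.17 Å for O1-H5 came out 0.02 Å too long. The potential was built to copy ωB97M-V with def2-TZVPD. To agree with DFT on like steps, the energy of the saddle point was lowered by three tenths of a kcal/mol. The electronic energies contain no zero-point energy, and a hydrogen moves in this step. Not drawn is a hydrogen bond at the start and at the transition state, from a hydrogen on nitrogen of the substrate to O7.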